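The forecaster saw only the structures, the bonds that change, the level, the medium and what was asked, and it saw no number of the calculation. The step as drawn is `C1C[N:6](C[C@]2([C@@H](C)CC2)[C@H]1NC(c1cc(Cl)c(cc1OC)N)=O)CCC[CH2:9][Br:4]>>c1(c(cc(N)c(Cl)c1)OC)C(N[C@H]1CC[N+:6]2(C[C@@]31[C@H](CC3)C)[CH2:9]CCC2)=O.[Br-:4]`. As drawn, the step is a cyclisation in which an amine expels bromide from its own chain. A chain of four carbons on N6 carries Br4 on its terminal carbon, C9. N6-C9 forms and C9-Br4 breaks. The product has a new five-membered ring on a positively charged nitrogen, beside a bromide anion.

The forecaster reasoned that a neutral reactant would give a separated charge pair. It reasoned that nothing would ease that developing charge in the gas phase, and that this should raise the barrier. The forecaster thought that the tether would bend the angle at C9 somewhat, and that this would cost some energy. The forecaster judged N6 a fairly good nucleophile, C9 an accessible primary carbon and bromide a good leaving group. The forecaster expected the departing bromide to stay close to the forming ammonium centre, and it reasoned that this attraction should help. From these points the forecaster inferred a single figure for the barrier. The forecaster pictured C9-Br4 strongly stretched at the transition state. The forecaster expected N6-C9 to be fairly developed there, and the tether should keep it from getting much shorter until the bromide had left.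

A neural network potential named OrbMol v2 supplied both geometries and energies. Values are gas-phase electronic energy, measured from the reactant-side minimum. For the step as a whole, the calculation finds a reaction energy that comes to -1.0 kcal/mol from start to end of the path, where the products stay together as an ion pair. The climb to the saddle point comes out as a barrier of 23.5 kcal/mol. The blind forecast of 25.0 kcal/mol for the barrier ended up 1.5 kcal/mol too high. The path started from a single starting conformer.

Now the two changing bonds. Bond orders are Wiberg's, by GFN2-xTB. The saddle point carries an N6-C9 bond order of 0.34 at the saddle and a C9-Br4 bond order of 0.54. Turning to the breaking bond, the optimised reactant has C9-Br4 measuring 1.95 Å in the path's first minimum, and the saddle point has C9-Br4 of length 2.50 Å in the transition state. The guess of 2.60 Å for C9-Br4 lay 0.10 Å too long. For the forming bond, the computed product shows an N6-C9 length of 1.51 Å at the end of the path, and the saddle point shows N6-C9 at 2.04 Å at the saddle. The forecast of 2.10 Å for N6-C9 proved 0.06 Å too long. The potential imitates ωB97M-V in def2-TZVPD.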